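Which bonds have to be made and broken in `[CH:7]#[N+:9][CH2-:6].FC(F)[C:1]1=[CH:2]CCCC1>>FC(F)[C@:1]12CCCC[C@H:2]1[CH2:6][N:9]=[CH:7]2`? Two bonds form, C7-C1 and C6-C2, and no bond breaks outright. C1-C2 drops to a single bond, and C7-N9 drops from a triple to a double bond.

Where do these atoms sit? In `FC(F)[C:1]1=[CH:2]CCCC1`, C1 carries the difluoromethyl group and belongs to a ring of six atoms, and C2 is its neighbour in that ring, with one hydrogen. In `[CH:7]#[N+:9][CH2-:6]`, C7 and C6 are the two carbon ends of a chain through N9, which bears the formal positive charge, while C6 bears the formal negative charge.

What does the new skeleton look like? The product `FC(F)[C@@]12C=NC[C@@H]1CCCC2` holds a new ring of five atoms, fused to the old ring of six.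

As drawn, from left to right, this step is a 1,3-dipolar cycloaddition of a nitrile ylide to an alkene.

How high is the step at the level where its structures were found? The saddle point and the minima on both sides were optimised at B3LYP-D3(BJ)/def2-SVP. From here on, unless the sentence names something else, read every energy as electronic energy at B3LYP-D3(BJ)/def2-SVP in the gas phase and every barrier as measured from the separated molecules. The calculation finds a barrier of 7.1 kcal/mol at B3LYP-D3(BJ)/def2-SVP in the gas phase, in electronic energy, above the separated molecules. The step as a whole comes out with a -67.4 kcal/mol reaction energy at B3LYP-D3(BJ)/def2-SVP in the gas phase, in electronic energy, between the separate, relaxed molecules of the two sides.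

What does the dispersion term do to this barrier? At B3LYP-D3(BJ)/def2-SVP, in electronic energy, the D3(BJ) dispersion term lowers the barrier, counted from the separated molecules, by 8.1 kcal/mol.

What do other levels give on these same structures? Each of them is a single point there. Take B3LYP/def2-SVP, with the same basis set and the dispersion term gone. Its single point yields a barrier of 15.2 kcal/mol at B3LYP/def2-SVP//B3LYP-D3(BJ)/def2-SVP in the gas phase, in electronic energy, above the separated molecules. For the whole step, the same single point has a -58.9 kcal/mol reaction energy at B3LYP/def2-SVP//B3LYP-D3(BJ)/def2-SVP in the gas phase, in electronic energy, between the separate, relaxed molecules of the two sides.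

What comes of a change of basis set? The next single point is B3LYP/6-31G(d). Here the calculation has a barrier of 13.8 kcal/mol at B3LYP/6-31G(d)//B3LYP-D3(BJ)/def2-SVP in the gas phase, in electronic energy, above the separated molecules. The whole step stands at a -61.9 kcal/mol reaction energy at B3LYP/6-31G(d)//B3LYP-D3(BJ)/def2-SVP in the gas phase, in electronic energy, between the separate, relaxed molecules of the two sides. With B3LYP-D3(BJ)/def2-SVP as the reference, B3LYP/6-31G(d)//B3LYP-D3(BJ)/def2-SVP gives a barrier, counted from the separated molecules, that is 6.7 kcal/mol higher, in electronic energy in the gas phase.

And with a different name on both counts? The remaining single point is M06-2X/6-311+G(d,p). It yields a barrier of 8.8 kcal/mol at M06-2X/6-311+G(d,p)//B3LYP-D3(BJ)/def2-SVP in the gas phase, in electronic energy, above the separated molecules. For the whole step there is a -72.0 kcal/mol reaction energy at M06-2X/6-311+G(d,p)//B3LYP-D3(BJ)/def2-SVP in the gas phase, in electronic energy, between the separate, relaxed molecules of the two sides. With B3LYP-D3(BJ)/def2-SVP as the reference, M06-2X/6-311+G(d,p)//B3LYP-D3(BJ)/def2-SVP gives a barrier, counted from the separated molecules, that is 1.7 kcal/mol higher, in electronic energy in the gas phase.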